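Here is my step: `Oc1c(O)ccc(c1)/C=C/C(=O)O[C@H](Cc1ccc(O)c(O)c1)C(NC[C:1]#[CH:9])=O.c1c(ccc([N:7]=[N+:5]=[N-:3])c1)OC>>c1cc(C[C@@H](OC(/C=C/c2cc(O)c(cc2)O)=O)C(=O)NC[c:1]2[n:3][n:5][n:7]([cH:9]2)-c2ccc(cc2)OC)cc(O)c1O`.

C9-N7 forms. C1-N3 forms. Those are the new bonds I have to make, and I find none that breaks. This is a cycloaddition of an azide to a terminal alkyne that gives the 1,4-triazole.

Now I read the reacting atoms, atom by atom. C9 is the terminal alkyne carbon and carries its hydrogen. C1 is its neighbour and carries a methylene group, and that methylene is bonded to the amide nitrogen. The ester, the alkene and the two dihydroxyphenyl rings are joined on beyond that amide. N7 is the azide nitrogen bonded to the anisyl ring. N3 is the terminal azide nitrogen, and N5 stands between N7 and N3. The product holds a five-membered ring.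

I write down what is open. How long are C9-N7 and C1-N3 at the saddle point? How much bond order do they carry there? What becomes of C9-C1, N7-N5 and N5-N3, the multiple bonds of the reactants? How large is the barrier, and where does the step end? Both energies and geometries stem from a neural network potential, OrbMol v2. The potential was fitted to ωB97M-V with def2-TZVPD. A small network trained on related steps at the potential's target DFT level corrected both geometries and energies.

I take the geometry now. The saddle point shows C9-N7 at 2.12 Å and C1-N3 at 2.15 Å. The product has C9-N7 at 1.35 Å in the path's last minimum and C1-N3 at 1.36 Å at the path's end.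

Now the bond orders. One note on scale: GFN2-xTB supplied both the charges and the Wiberg bond orders. The new bonds appear as C9-N7 with a bond order of 0.27 at the saddle point and C1-N3 with a bond order of 0.28. The drawn multiple bonds come next, with C9-C1 with a bond order of 2.57, N7-N5 with a bond order of 1.41 and N5-N3 with a bond order of 2.10.

Now I turn to the height: energies are gas-phase electronic energy, measured from the separate molecules. The calculation shows a barrier that comes to 10.0 kcal/mol. The barrier comes from a single initial conformer.

Where does the step end? Computed, it has a reaction energy of -82.2 kcal/mol, between the isolated, relaxed molecules of both sides. A hydrogen bond that is not drawn joins a hydroxyl hydrogen to a bridging oxygen at all three points.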